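Which groups sit on the reacting atoms of `COC(=O)[C:3](C)=[N+:6]=[N-:7].C[C:8]#[C:1]Br>>COC(=O)[C@@:3]1(C)[N:6]=[N:7][C:8](C)=[C:1]1Br`? You have an ester group and a methyl group on C3, the carbon end of the diazo compound. Next to C3 stands N6, which carries the formal plus charge, and N7 is the terminal nitrogen, with the formal minus charge. C3 bears no hydrogen. In the other partner, the two carbons of the triple bond are C8 and C1: C8 bears a methyl group, and C1 bears the bromine atom.

The chain C3, N6, N7 is three atoms long and the alkyne offers two carbons, so what can they build? A ring of five atoms, and you can see it in `COC(=O)[C@@]1(C)N=NC(C)=C1Br`.

Which end meets which? As drawn, C3 bonds to C1, and N7 bonds to C8. The bromine therefore stands on the ring carbon next to C3, and the alkyne's methyl group stands on the ring carbon next to N7. Two bonds form, C3-C1 and N7-C8.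

What becomes of the bonds already present? C3-N6 drops to a single bond, and C1-C8 drops to a double bond. Both nitrogens stay in the ring, and no bond breaks as drawn. The product as drawn carries no formal charges. C3 now holds four different groups, namely the ester group, the methyl group, N6 and C1, and the product is drawn with one configuration there.

And the transition state? The reacting atoms form a ring of five atoms at that point, and the ester's carbonyl group is turned s-trans to the C3-N6 bond. How high is the barrier for this step?

No structure was relaxed in a solvent: each number there rests on single points at the gas-phase geometries and is set against the gas phase; energies are electronic, at B3LYP-D3(BJ)/def2-SVP, the barrier counted from the complex of the two partners; 0.5 kcal/mol or less counts as about the same.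

The calculation finds a barrier of 20.9 kcal/mol in the gas phase.

With the conductor-like model, acetonitrile raises the barrier by 0.5 kcal/mol; toluene raises it by 0.3 kcal/mol: both count as about the same as in the gas phase.

With SMD, acetonitrile leaves the barrier unchanged to the tenth of a kcal/mol; toluene lowers it by 0.1 kcal/mol: both count as about the same as in the gas phase.

Which of the two continuum models is used, the conductor-like one or SMD, moves the barrier by no more than 0.5 kcal/mol for either solvent.

Charges are IAO charges.

The labelled atoms are C3 with its ester and methyl groups, the nitrogens N6 and N7, C8 with its methyl group and C1 with its bromine atom; at them C3-C1 and N7-C8 form, C3-N6 drops to a single bond and C1-C8 drops to a double bond.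

Signs aside, the labelled atoms bear 0.20 e less charge at the transition state than at the reactant end of the path.

Of every 100 steps computed alike whose labelled atoms bear over 0.10 e less charge, signs aside, at the transition state, acetonitrile in the conductor-like model lowers the barrier in 31, leaves it about the same in 35 and raises it in 34: this step is one of the 35 with about the same barrier; in SMD acetonitrile leaves this step's barrier about the same.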